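`FC(F)[CH2:8][OH:7].C/[CH:4]=[N:3]/C`

The bonds to be made are H8-C4 and H7-N3, and the bonds to be broken are H8-C8 and O7-H7, in the reaction `FC(F)[CH2:8][OH:7].C/[CH:4]=[N:3]/C>>FC(F)[CH:8]=[O:7].C[CH2:4][NH:3]C`. As drawn, from left to right, this step is an uncatalysed transfer of two hydrogens from an alcohol to an imine.

What are the two molecules? The alcohol, `[OH:7][CH2:8]C(F)F`, is a chain of two carbons. C8 is bonded to the hydroxyl oxygen O7, to H8, to a second hydrogen that bears no label, and to a difluoromethyl group. H7 is the hydrogen on O7. The imine, `C/[CH:4]=[N:3]/C`, has a double bond between C4 and N3. C4 also carries a methyl group and one hydrogen, and N3 carries a methyl group.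

Where does each transferred hydrogen end up? H8 starts on carbon and ends on carbon: H8-C8 breaks and H8-C4 forms. H7 starts on oxygen and ends on nitrogen: O7-H7 breaks and H7-N3 forms. The alcohol carbon thus hands its hydrogen to the imine carbon, and the alcohol oxygen hands its hydrogen to the imine nitrogen.

What becomes of the bonds between the heavy atoms? C8-O7 rises to a double bond, and C4-N3 drops to a single bond. The two fluorines and the methyl groups stand outside the list of changing bonds, and no third molecule appears on either side of the reaction.

What is new in the products? The alcohol has become the aldehyde `[O:7]=[CH:8]C(F)F`, in which C8 bears a double bond to O7 and keeps one hydrogen and the difluoromethyl group. The imine has become the secondary amine `C[CH2:4][NH:3]C`, in which C4 is now the methylene carbon of an ethyl group and N3 bears the former H7.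

Both barriers count from the separated molecules, at B3LYP-D3(BJ)/def2-SVP, with geometries and harmonic frequencies of that level, as ideal gases at 298.15 K and 1 atm each; in this class two molecules meet at the saddle point. A Gibbs free energy of activation adds to the electronic barrier the changes in zero-point energy, thermal enthalpy and, times minus the temperature, entropy. 17.1 kcal/mol in electronic energy, 28.3 kcal/mol in free energy: a correction of +11.2 kcal/mol. By itself the entropy term is +13.0 kcal/mol: two molecules that moved freely are one unit at the saddle point, and that motion is now vibration. 76 reactions of the class are counted: their median correction is +10.6 kcal/mol, and four of five run from +10.0 kcal/mol to +12.3 kcal/mol; here it lies inside that range. What to try on a further reaction of the class: add 10.6 kcal/mol, allow a margin of 1.7 kcal/mol; at least four cases in five stayed inside that. Here: 17.1 kcal/mol plus 10.6 kcal/mol makes 27.7 kcal/mol, against 28.3 kcal/mol computed: 0.6 kcal/mol apart, inside the margin.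

How often such an estimate holds was counted on some computed cases of the class; for further cases it may hold less often.

B3LYP-D3(BJ)/def2-SVP puts this step's electronic barrier too low: on the same geometries ωB97M-V/def2-TZVP gives 28.2 kcal/mol.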